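`C(Oc1[c:9]c2C(=O)NC(=O)c2c2[nH]c3ccccc3c12)[CH:6]=[CH2:5]`

A: The bonds to settle are C5-C9 and C5-C6, in `C(Oc1[c:9]c2C(=O)NC(=O)c2c2[nH]c3ccccc3c12)[CH:6]=[CH2:5]>>c12c3c(cccc3)[nH]c2c2C(NC(=O)c2[c:9]2c1OC[CH:6][CH2:5]2)=O`. C5-C9 forms. C5-C6 falls to a single bond. No bond breaks as drawn.

B: Which atoms are these?

A: C9 is the ring carbon drawn as a radical centre, next to the ring carbon that bears the oxygen. That oxygen carries the allyl group: C5 is its terminal methylene and C6 its inner carbon. In the product, C6 is the radical centre as drawn.

As drawn, the step is a closure of a six-membered ring by an aryl radical on an allyl group.

B: What is the other neighbour of C9?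

A: A ring carbon bearing a carbonyl group.

B: How close do C5 and C9 come at the transition state?

A: The optimised structure there has C5-C9 of length 2.36 Å in the transition state. The product has C5-C9 at 1.51 Å in the path's last minimum.

B: And how much double-bond length does C5-C6 give up between the pictures?

A: The optimised structures give a C5-C6 separation of 1.32 Å in the path's first minimum, then C5-C6 measuring 1.34 Å at the saddle and C5-C6 measuring 1.48 Å at the path's end.

B: How high is the climb to that transition state?

A: For the energies, barriers count from the reactant-side minimum, as gas-phase free energy (1 atm, 298 K, Grimme's treatment of low modes). The source of the energies and coordinates is OrbMol v2, which is a neural network potential. The computation shows a 4.4 kcal/mol barrier. A single initial conformer underlies the barrier.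

B: And the product against the reactant?

A: This step has a -39.6 kcal/mol reaction energy from the first minimum to the last. The potential stands in for ωB97M-V/def2-TZVPD.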